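`C[N:5]=[N+:8]=[N-:2].c1coc(C[C:4]#[CH:9])n1>>C[n:5]1[n:8][n:2][c:4](Cc2ncco2)[cH:9]1`

`C=C[N:5]=[N+:8]=[N-:2].c1coc(C[C:4]#[CH:9])n1>>C=C[n:5]1[n:8][n:2][c:4](Cc2ncco2)[cH:9]1`

Taken from left to right as drawn, the one reaction is a 1,3-dipolar cycloaddition of an azide to an alkyne and so is the other.

The one change between the two is the group on N5: a methyl group in the methyl member, a vinyl group in the vinyl member. On the left of each arrow stand two molecules. One is the azide, its chain running N5, N8, N2, with a plus charge drawn on N8 and a minus charge on N2. The other is the alkyne, whose triple bond joins C4 to the terminal C9, with C4 tied through a methylene carbon to an oxazole ring. On the right of each arrow stands one molecule, a triazole, in which N5, N8, N2, C4 and C9 make up a five-membered ring and the drawn charges are gone. The new bonds are N5-C9 and N2-C4, and these two close the ring. The triple bond between C4 and C9 is gone, and those two atoms stay joined by a ring bond. The changed group sits directly on N5 on both sides of the arrow: at the end of the azide chain on the left, on a ring nitrogen on the right. N5 is one of the atoms that gains a new bond.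

Reaction energies are ranked with their signs, the more negative being the lower, and not ranked at 1.0 kcal/mol or less apart; the structures of reactants and products were optimised once, in the gas phase, and both media use them; only the medium changes; the reaction energies stay electronic and at B3LYP-D3(BJ)/def2-SVP; right-hand side less left-hand side, taken between the separate, relaxed molecules of the two sides: that is either member's reaction energy.

In the gas phase, -78.4 kcal/mol is computed as the reaction energy of the methyl member, -75.6 kcal/mol as that of the vinyl member, so that the methyl member lies 2.8 kcal/mol lower.

The methyl member has a reaction energy of -78.4 kcal/mol in a conductor-like polarizable continuum model of acetonitrile, the vinyl member one of -75.4 kcal/mol: a difference of 3.0 kcal/mol, and the methyl member lies lower.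

On paper, the vinyl member's reaction forwards and the methyl member's backwards add up to an exchange, whose energy is the vinyl member's reaction energy less the methyl member's.

The methyl member's reaction energy shifts by 0.0 kcal/mol between the gas phase and the conductor-like model of acetonitrile; the vinyl member's shifts by +0.2 kcal/mol; the difference reads +2.8 kcal/mol in the gas phase and +3.0 kcal/mol in the conductor-like model of acetonitrile and so changes by 0.2 kcal/mol.

The count for this class covers 420 pairs built from 327 reactions: the median shift of a reaction energy is 1.2 kcal/mol in size, the median change of a difference 0.4 kcal/mol; eight in ten differences change by 1.0 kcal/mol or less; for the 264 pairs that can be ranked in the gas phase, the ranking in the conductor-like model of acetonitrile is the same in 215, reversed in 1 and too close to call in 48; that count includes this pair.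

For a pair of the class that was not counted, the difference in the conductor-like model of acetonitrile can be put equal to the one in the gas phase, a rule that is off by 1.0 kcal/mol or less eight times out of ten; the lower member stays the lower in 215 of 264 pairs that can be ranked; single reaction energies are shifted at least twice as much, 1.2 kcal/mol against 0.4 kcal/mol in the median; the 1.0 kcal/mol reflects how the differences scatter, not how accurate the continuum model is.

In this pair the difference changes by 0.2 kcal/mol, within the rule's 1.0 kcal/mol; the ranking is the same both times: the methyl member lies lower in the gas phase and in the conductor-like model of acetonitrile.

How often such an estimate holds was counted on some computed cases of the class; for further cases it may hold less often.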